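We begin with the ring of six atoms in which the bonds change, and we write the step out so that we can trace it: `Brc1ccc([C@H:1]([CH2:4][CH:8]=[CH2:2])[CH:3]=[CH2:7])cc1>>Brc1ccc(/[CH:1]=[CH:3]\[CH2:7][CH2:2][CH:8]=[CH2:4])cc1`. Walking around the ring, we pass C1, C3, C7, C2, C8 and C4, then return to C1. On the left side, C7 and C2 are the one neighbouring pair in this walk with no bond between them. C1 carries the benzene ring, with the bromine opposite C1 on that ring. C1 also carries a vinyl arm, with its double bond between C3 and C7, and an allyl arm, attached through C4, with its double bond between C8 and C2.

Now we compare the two sides of the arrow. C2-C7 forms and C4-C1 breaks. C8-C4 rises to a double bond, and so does C1-C3. C2-C8 drops to a single bond, and so does C3-C7. As drawn, from left to right, this step is a Cope rearrangement. At the saddle point, the six atoms lie roughly as in the chair form of cyclohexane.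

So what is the barrier of this step? From where do we count it, and what becomes of the number when the level changes? Here the level is ωB97M-V/def2-TZVP//B3LYP-D3(BJ)/def2-SVP in the gas phase, energies are told in electronic energy and a barrier is measured from the reactant at its lowest located minimum, save where something else is named. On this convention, the step has a 39.3 kcal/mol barrier at ωB97M-V/def2-TZVP//B3LYP-D3(BJ)/def2-SVP in the gas phase, in electronic energy, above the reactant at its lowest located minimum.

Let us turn to the zero. The place where the path itself ends on the reactant side offers a second starting point. For the same saddle point, we now write a 38.4 kcal/mol barrier at ωB97M-V/def2-TZVP//B3LYP-D3(BJ)/def2-SVP in the gas phase, in electronic energy, above the minimum at the reactant end of the path.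

Next, we hold the structures still and change the method. With the saddle point and the minima on both sides kept as optimised at B3LYP-D3(BJ)/def2-SVP, the barrier in electronic energy above the reactant at its lowest located minimum in the gas phase comes to 31.5 kcal/mol at B3LYP-D3(BJ)/def2-SVP, 36.5 kcal/mol at M06-2X/def2-TZVP, 33.5 kcal/mol at PBE0-D3(BJ)/def2-TZVP, 39.4 kcal/mol at ωB97X-D/def2-SVP and 39.3 kcal/mol at ωB97M-V/def2-TZVP. We can also write each shift from the level of the geometries, one per line on the board. The line for the first method reads like this: going from B3LYP-D3(BJ)/def2-SVP to M06-2X/def2-TZVP//B3LYP-D3(BJ)/def2-SVP, in electronic energy in the gas phase, raises the barrier, counted from the reactant at its lowest located minimum, by 5.0 kcal/mol. Beneath it we put the next one: going from B3LYP-D3(BJ)/def2-SVP to PBE0-D3(BJ)/def2-TZVP//B3LYP-D3(BJ)/def2-SVP, in electronic energy in the gas phase, raises the barrier, counted from the reactant at its lowest located minimum, by 2.0 kcal/mol. The third line completes the set: going from B3LYP-D3(BJ)/def2-SVP to ωB97X-D/def2-SVP//B3LYP-D3(BJ)/def2-SVP, in electronic energy in the gas phase, raises the barrier, counted from the reactant at its lowest located minimum, by 7.9 kcal/mol.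

Where does the step lead? The step has a reaction energy of -3.8 kcal/mol at B3LYP-D3(BJ)/def2-SVP in the gas phase, in electronic energy, between the minima at the two ends of the path. It also has a reaction energy of -2.5 kcal/mol at ωB97M-V/def2-TZVP//B3LYP-D3(BJ)/def2-SVP in the gas phase, in electronic energy, between the minima at the two ends of the path.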